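The step under consideration is `O=C(CC(OC[C@@H]1[C@H]([C@H](C(=O)O1)O)[OH:4])=O)C.CN(c1cc[n+:6](cc1)[C:5](=O)C)C.O=C(C(C)C)[O-:2]>>C(C(OC[C@@H]1[C@@H]([O:4][C:5](=O)C)[C@@H](O)C(O1)=O)=O)C(=O)C.O=C(C(C)C)[OH:2].c1c(cc[n:6]c1)N(C)C`. The forecaster thought at once of a tight ion pair in which the isobutyrate oxygen O2 would sit against the hydroxyl group and the positively charged ring. The forecaster was shown the drawings, the changing bonds, the method and the questions, and no number.

The substrate holds a five-membered lactone ring. One of its two ring hydroxyl groups carries O4 and H4. In the acetyl dimethylaminopyridinium, the acetyl carbon C5 is bonded to the ring nitrogen N6, which bears the formal positive charge. The isobutyrate bears its negative charge on O2. O4-C5 and H4-O2 form, while C5-N6 and O4-H4 break. What happens here is an acyl transfer from an acyl pyridinium ion to an alcohol, with a carboxylate taking the proton.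

The forecaster reasoned that charge neutralisation in the gas phase should give a strong overall driving force. It reasoned that the ion pair should be deeply stabilised by electrostatics, and that part of this stabilisation should be given up with the shift of the carboxylate toward the proton. The acetyl dimethylaminopyridinium should be very electrophilic, though the dimethylamino group was thought to temper this somewhat. The neighbouring ring oxygen and lactone were expected to make the hydroxyl group a slightly poorer nucleophile and a better acid. The forecaster judged the barrier from this balance.

For the geometry, the forecaster reasoned that the pyridine should be a good leaving group from a cationic centre. It concluded that C5-N6 should be well stretched at the transition state, though not fully broken. The forecaster argued that an alkoxide would be far more basic than a carboxylate, so O4 should develop little alkoxide character. Proton transfer should therefore be advanced as O4 bonds to C5, with H4 closer to O2 than to O4. H4-O2 should then be slightly longer than a finished acid hydroxyl bond.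

Both geometries and energies were obtained with a neural network potential named OrbMol v2. The potential stands in for ωB97M-V with def2-TZVPD. Each electronic energy carries a correction from a small network trained on similar steps at the potential's target DFT level. The scale is gas-phase electronic energy, from the minimum at the start of the path; at the start of the path the molecules form a single complex. The calculation arrives at an activation barrier of 18.8 kcal/mol. The blind guess of 11.0 kcal/mol for the barrier lies 7.8 kcal/mol under the calculated value. The step as a whole carries a 5.2 kcal/mol reaction energy between the minima at either end, the products lying together as one complex. At this level, and measured from the starting complex, the step is uphill, so the guess of a strong driving force does not hold. Just one starting arrangement and conformer of the partners was followed.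

Now the geometry of the saddle point. Wiberg bond orders stem from GFN2-xTB. Around the moving hydrogen, the optimised structures show H4-O2 measuring 0.98 Å at the path's end and H4-O2 measuring 1.06 Å in the transition structure. The forecast of 1.12 Å for H4-O2 is 0.06 Å longer than the calculated value. The other bond to this hydrogen appears with O4-H4 at 1.00 Å at the path's reactant end and O4-H4 measuring 1.42 Å at the saddle. The hydrogen carries an H4-O2 bond order of 0.65 and an O4-H4 bond order of 0.19.

At the acetyl carbon, the oxygen side comes next, with O4-C5 measuring 1.80 Å in the transition structure and an O4-C5 bond order of 0.44. The acetylated substrate has O4-C5 at 1.38 Å at the path's product end. On the pyridine side, the computed bond shows a C5-N6 bond order of 0.76 in the transition structure. The optimised geometries hold C5-N6 measuring 1.45 Å at the start of the path and C5-N6 measuring 1.57 Å at the saddle. The guess of 1.85 Å for C5-N6 is 0.28 Å longer than the calculated value. Electronic energies include no zero-point energy, while a hydrogen moves in this step. Not drawn is a hydrogen bond at all three points, from a hydroxyl hydrogen that stays on its atom to an oxygen (two bonds from O2). At the end of this path the pyridine has left the carbon; a shallow tetrahedral adduct on the way is not ruled out at the reference level.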